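`O=[N+]([O-])c1ccc(C[CH2:5][C:3](=O)[CH:8]=[N+:2]=[N-:9])cc1`

Start at the carbonyl carbon C3 in `O=[N+]([O-])c1ccc(C[CH2:5][C:3](=O)[CH:8]=[N+:2]=[N-:9])cc1>>[N:9]#[N:2].O=[N+]([O-])c1ccc(C[CH2:5][CH:8]=[C:3]=O)cc1`. Besides its oxygen, C3 holds two carbons, C8 on one side and C5 on the other. C8 bears one hydrogen and the diazo group, in which the inner nitrogen N2, bound to C8, carries a formal positive charge and the outer nitrogen N9 a formal negative charge. C5 is a methylene group. Its other neighbour is a second methylene group, which joins the chain to a benzene ring, and that ring carries a nitro group para to the chain. The reactant is a neutral ketone with a diazo carbon on one side of its carbonyl group and a saturated chain on the other.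

In this reaction step, C8-N2 breaks, and N2 and N9 depart as a molecule of nitrogen gas, joined by a triple bond. C5-C3 breaks as well, and the methylene carbon C5 shifts across to C8, where the new bond C5-C8 forms. The other product is a ketene: C3-C8 rises to a double bond, C3 now bears two double bonds, one to oxygen and one to C8, and C8 bears its hydrogen and the chain through C5.

47 reactions that we have computed ourselves make up a card (a summary in numbers, counted over reactions of one class) of this reaction's class: each is, as drawn, a Wolff rearrangement; they all start from a diazoketone whose carbonyl carbon is bound to a CH2 group or a saturated CH group. The setting: electronic energy, ωB97M-V/def2-TZVP//B3LYP-D3(BJ)/def2-SVP, the gas phase; a barrier is measured from the minimum at the reactant end of the path. From 32.7 kcal/mol to 37.0 kcal/mol run the middle eight tenths of the card's barriers; the median of all is 33.9 kcal/mol. Tried on its own members, each left out in turn, the median of the others misses the calculated barrier by 1.4 kcal/mol on the mean; 81% of these estimates lie within two kcal/mol. Estimated from the other members alone, this reaction's barrier is 33.9 kcal/mol. 34.9 kcal/mol is the barrier from this reaction's own calculation. The range of eight in ten of the card's barriers has this one inside it. At 1.0 kcal/mol too low, the estimate's miss is smaller than the card's mean error of 1.4 kcal/mol. At the saddle point, C5-C8: between 2.21 Å and 2.28 Å in eight of ten of the card's reactions, 2.24 Å by the card's estimate, 2.21 Å in the calculation; C5-C3: between 1.59 Å and 1.66 Å in eight of ten of the card's reactions, 1.61 Å by the card's estimate, 1.61 Å in the calculation; C8-N2: between 2.09 Å and 2.22 Å in eight of ten of the card's reactions, 2.16 Å by the card's estimate, 2.15 Å in the calculation.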